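Start with the groups in `CC(C)[C:1](=[O:3])[C@@:2]([O-:6])([OH:4])[CH:7](F)F>>CC(C)[C@@:1]([O-:3])([C:2](=[O:6])[OH:4])[CH:7](F)F`. On the left, C1 is a ketone carbon: it carries the isopropyl group and a double bond to O3. Right next to it sits C2, which holds three things besides C1: the negatively charged O6, the hydroxyl oxygen O4 and the difluoromethyl group, whose carbon is C7. On the right, C1 carries the isopropyl group, the difluoromethyl group, a negatively charged O3 and C2, and C2 is now part of a carboxylic acid group.

As drawn, from left to right, this step is a 1,2-shift of a carbon group in the hydroxide adduct of an aliphatic 1,2-diketone, the migration step of the benzilic acid rearrangement.

So one bond forms and one breaks. C7-C1 forms and C2-C7 breaks, while O6-C2 rises to a double bond and C1-O3 drops to a single bond. The negative charge has moved from O6 to O3.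

What does this shift cost? And if a colleague quotes me "the barrier" for it, which number is meant, and how far apart do the possible numbers lie?

The setting, unless another is named: electronic energy, ωB97M-V/def2-TZVP//B3LYP-D3(BJ)/ma-def2-SVP (with p functions on hydrogen), a conductor-like polarizable continuum model of water, with a barrier measured from the reactant at its lowest located minimum; the geometries were optimised in that medium too.

For the bare electronic energy, the calculation gives a 27.4 kcal/mol barrier in electronic energy above the reactant at its lowest located minimum at ωB97M-V/def2-TZVP//B3LYP-D3(BJ)/ma-def2-SVP (with p functions on hydrogen) in a conductor-like polarizable continuum model of water. Zero-point energy is the next term to bring in, and with it the step has a 26.4 kcal/mol barrier in electronic energy with zero-point energy above the reactant at its lowest located minimum at ωB97M-V/def2-TZVP//B3LYP-D3(BJ)/ma-def2-SVP (with p functions on hydrogen) in a conductor-like polarizable continuum model of water. Moving on to enthalpy, the step shows a 26.2 kcal/mol barrier in enthalpy above the reactant at its lowest located minimum at ωB97M-V/def2-TZVP//B3LYP-D3(BJ)/ma-def2-SVP (with p functions on hydrogen) in a conductor-like polarizable continuum model of water. On the cheaper level the same move looks like this: going from electronic energy to enthalpy at B3LYP-D3(BJ)/ma-def2-SVP (with p functions on hydrogen) in a conductor-like polarizable continuum model of water lowers the barrier, counted from the reactant at its lowest located minimum, by 1.2 kcal/mol.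

Free energy comes next, and here the step has a 26.5 kcal/mol barrier in free energy (harmonic, 1 atm) above the reactant at its lowest located minimum at ωB97M-V/def2-TZVP//B3LYP-D3(BJ)/ma-def2-SVP (with p functions on hydrogen) in a conductor-like polarizable continuum model of water. Again as a shift on the cheaper level, going from electronic energy to free energy (harmonic, 1 atm) at B3LYP-D3(BJ)/ma-def2-SVP (with p functions on hydrogen) in a conductor-like polarizable continuum model of water moves the barrier, counted from the reactant at its lowest located minimum, by 0.9 kcal/mol: the two values count as about the same.

The soft vibrations get a treatment of their own. The method after Grimme places each vibration's entropy between that of a harmonic oscillator and that of a free rotor, closer to the rotor the softer the vibration, while zero-point energy and enthalpy stay harmonic. Treated this way, the step has a 26.6 kcal/mol barrier in free energy (low modes after Grimme, 1 atm) above the reactant at its lowest located minimum at ωB97M-V/def2-TZVP//B3LYP-D3(BJ)/ma-def2-SVP (with p functions on hydrogen) in a conductor-like polarizable continuum model of water.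

The standard state is the remaining choice. Switching it for the harmonic treatment gives a 26.5 kcal/mol barrier in free energy (harmonic, 1 M) above the reactant at its lowest located minimum at ωB97M-V/def2-TZVP//B3LYP-D3(BJ)/ma-def2-SVP (with p functions on hydrogen) in a conductor-like polarizable continuum model of water. Switching it for the Grimme treatment gives a 26.6 kcal/mol barrier in free energy (low modes after Grimme, 1 M) above the reactant at its lowest located minimum at ωB97M-V/def2-TZVP//B3LYP-D3(BJ)/ma-def2-SVP (with p functions on hydrogen) in a conductor-like polarizable continuum model of water.

Now the starting point of the count. Every barrier so far shares the zero named at the outset. The minimum at the reactant end of the path is a starting point of its own, and from it the step has a 23.5 kcal/mol barrier in electronic energy above the minimum at the reactant end of the path at ωB97M-V/def2-TZVP//B3LYP-D3(BJ)/ma-def2-SVP (with p functions on hydrogen) in a conductor-like polarizable continuum model of water.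

Where does the step lead? The path ends with a reaction energy that comes to -8.5 kcal/mol in electronic energy between the minima at the two ends of the path at ωB97M-V/def2-TZVP//B3LYP-D3(BJ)/ma-def2-SVP (with p functions on hydrogen) in a conductor-like polarizable continuum model of water. The cheaper level gives a reaction energy that comes to -6.6 kcal/mol in electronic energy between the minima at the two ends of the path at B3LYP-D3(BJ)/ma-def2-SVP (with p functions on hydrogen) in a conductor-like polarizable continuum model of water.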